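What sits on the reacting atoms of `C[n:8]1[n:1][n:2][c:3](CC2CCCC2)[n:5]1>>C[N-:8][N+:5]#[C:3]CC1CCCC1.[N:1]#[N:2]`? A methyl group sits on N8 and a cyclopentylmethyl group on C3, the one carbon of the reactant's heterocycle. N1, N2 and N5 carry no substituent. The heterocycle has five atoms, four nitrogens and one carbon, and a methylene carbon links the cyclopentane ring to C3.

Which bonds must break? Going round the heterocycle, the atoms run N8, N1, N2, C3, N5, and N5 is bonded back to N8. The dinitrogen on the product side holds N1 and N2, so each of these two atoms must lose its other neighbour in the ring. N1 has N8 as that neighbour and N2 has C3. Hence C3-N2 and N8-N1 break, two bonds in the same step.

What stays connected? N8 remains joined to N5, and N5 remains joined to C3, so these three atoms stay linked as a chain. No new bond appears between atoms that were apart in the reactant.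

What do the products look like as drawn? The organic product is `C[N-:8][N+:5]#[C:3]CC1CCCC1`. N8 bears the methyl group and a formal negative charge, N5 bears a formal positive charge, and a triple bond joins N5 to C3, which still holds the cyclopentylmethyl group. The two formal charges cancel, so this chain is neutral overall. The other product is `[N:1]#[N:2]`, dinitrogen, in which N1 and N2 are triply bonded.

How high is the saddle point on the way to these two products?

No structure was relaxed in a solvent: each number there rests on single points at the gas-phase geometries and is set against the gas phase; energies are electronic, at B3LYP-D3(BJ)/def2-SVP, the barrier counted from the minimum at the reactant end of the path; 0.5 kcal/mol or less counts as about the same. The calculation finds a barrier of 43.3 kcal/mol in the gas phase for this step. Acetonitrile raises the barrier by 3.1 kcal/mol in the conductor-like model and raises it by 3.5 kcal/mol in SMD. Toluene raises the barrier by 1.8 kcal/mol in the conductor-like model and raises it by 1.9 kcal/mol in SMD. In the conductor-like model the barrier comes out 1.3 kcal/mol higher in acetonitrile than in toluene.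

How is charge spread over the ring atoms along this step?

The charges are IAO charges. The labelled atoms are the ring atoms of the reactant as drawn, N8, N1, N2, C3 and N5; at them C3-N2 and N8-N1 break, while C3-N5 and N1-N2 become the triple bonds drawn in the products. The labelled atoms bear 0.49 e less charge, whatever its sign, at the transition state than at the reactant end of the path. Take 100 steps computed alike whose labelled atoms bear over 0.10 e less charge, signs aside, at the transition state: acetonitrile in the conductor-like model lowers the barrier in 31 of them, leaves it about the same in 35 and raises it in 34; this step is among the 34 with the higher barrier; in SMD acetonitrile raises this step's barrier.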